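Let us start with what the drawing gives us. The diene `[CH2:2]=[CH:4][C:3](=[CH2:8])CC` carries an ethyl group on C3, and the aldehyde `[O:1]=[CH:6]C(F)F` carries a difluoromethyl group on C6. We write the reaction out in full: `CC[C:3]([CH:4]=[CH2:2])=[CH2:8].FC(F)[CH:6]=[O:1]>>CC[C:3]1=[CH:4][CH2:2][C@@H:6](C(F)F)[O:1][CH2:8]1`. C2-C6 forms and C8-O1 forms, closing a ring of six atoms. In the drawing C3-C4 rises to a double bond, and C2-C4, C3-C8 and C6-O1 drop to single bonds.

Now we make one change. We swap the ethyl group on C3 for a methylsulfonyl group, which gives the diene `[CH2:2]=[CH:4][C:3](=[CH2:8])S(C)(=O)=O`, and we leave the aldehyde alone. C3 itself forms neither of the new bonds. It stands next to C8, the diene end that bonds to O1, and two bonds away from C2.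

What should that swap do? From the structures one would expect electron flow from the diene toward the electron-poor carbonyl. The forecaster reasoned that the ethyl group would raise the diene's occupied frontier orbital. The forecaster reasoned that the sulfonyl group would pull density out of the diene and weaken that interaction. The forecaster thought that its polarization toward C2 would partly compensate. The forecaster expected the ethyl member to have the lower barrier, with a gap that this compensation would soften.

Energies are given in electronic energy at ωB97M-V/def2-TZVP//B3LYP-D3(BJ)/def2-SVP in the gas phase and a barrier is counted from the separated molecules, unless something else is named. The blind forecast that the ethyl member would have the lower barrier does not hold: the barrier in electronic energy above the separated molecules at ωB97M-V/def2-TZVP//B3LYP-D3(BJ)/def2-SVP in the gas phase for the ethyl member, 19.8 kcal/mol, is higher than that for the methylsulfonyl member, 15.8 kcal/mol. Now the separation between the members: the blind forecast of 3.0 kcal/mol for the gap by which the ethyl member would lie below the other, both barriers taken in electronic energy above the separated molecules at ωB97M-V/def2-TZVP//B3LYP-D3(BJ)/def2-SVP in the gas phase, came out 7.0 kcal/mol too large. In the calculation, the barrier in electronic energy above the separated molecules at ωB97M-V/def2-TZVP//B3LYP-D3(BJ)/def2-SVP in the gas phase of the ethyl member lies 4.0 kcal/mol above that of the methylsulfonyl member.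

Let us go to the two transition states. For what follows, charges are IAO charges and bond orders are Wiberg bond orders in the IAO basis, at B3LYP-D3(BJ)/def2-SVP. The varied group stands next to C8. The bond we ask about now is C8-O1. How long is it in each member? The ethyl member shows C8-O1 measuring 2.10 Å at the transition state of the ethyl member, and the methylsulfonyl member shows C8-O1 measuring 2.07 Å at the transition state of the methylsulfonyl member. Then we take the other new bond, two bonds from C3: C2-C6 at the transition state of the ethyl member, 2.03 Å, is shorter than that bond at the transition state of the methylsulfonyl member, 2.08 Å. As for the position on the path, the transition state is early in both members.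

What sits on C8 itself? There, the charge on C8 at the transition state of the ethyl member, -0.14 e, is more negative than that at the transition state of the methylsulfonyl member, -0.11 e. Across the other reacting atoms, the two members are about the same in the charge on C2, the charge on C6 and the charge on O1, all at the transition state.

Where does the step end? At the product side, the reaction energy in electronic energy between the separate, relaxed molecules of the two sides at ωB97M-V/def2-TZVP//B3LYP-D3(BJ)/def2-SVP in the gas phase for the methylsulfonyl member, -35.3 kcal/mol, and that for the ethyl member, -34.4 kcal/mol, are about the same. We close on a second pair of barriers, where the barrier in electronic energy above the separated molecules at B3LYP-D3(BJ)/def2-SVP in the gas phase for the methylsulfonyl member, 8.9 kcal/mol, is lower than that for the ethyl member, 13.1 kcal/mol.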